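Start with what you can read off the drawing: which groups sit on and next to the atoms that react in `C=C(N)/[N:6]=[CH:1]\[C:7](N)=O>>[H]/[C-:1]=[N+:6](/C(=C)N)[C:7](N)=O`. Sorted by what happens to the bonds, this step stands with steps that start from one molecule, from two public data sets, recomputed alike, in which likewise a carbon-nitrogen bond forms and a carbon-carbon bond breaks. The class takes in which changing bonds share an atom and leaves out all else in a structure; in size the members go up to 10 non-hydrogen atoms. What do you see in the reactant? It is an open chain with an imine at its centre, where N6 is double-bonded to C1. C1 carries one hydrogen and, as its other neighbour, C7, the carbon of a primary amide, which bears the carbonyl oxygen and an amino group. N6 carries, on its other side, a vinyl carbon that bears an amino group of its own and a methylene end. Where are the formal charges? The reactant has none. Which bonds change? Two, and they share C7: C7-C1 breaks and C7-N6 forms, which takes the amide carbon from C1 across to the neighbouring N6. What is new in the product, then? N6 has three neighbours, C1, C7 and the vinyl carbon, and a formal positive charge. C1 has a formal negative charge, and its one substituent beyond N6 is its hydrogen. Barriers from the minimum at the reactant end of the path, in electronic energy, in the gas phase, on geometries optimised at B3LYP-D3(BJ)/def2-SVP. From M06-2X/def2-TZVP to ωB97M-V/def2-TZVP this step's barrier goes from 88.1 kcal/mol to 86.6 kcal/mol: by -1.5 kcal/mol. Eight of ten of the 297 steps of its class computed alike show a move between -1.4 kcal/mol and +2.3 kcal/mol, with a median of -0.6 kcal/mol: this step lies under the lower end of that span. A median move of -0.6 kcal/mol is less than the scatter around it: the allowance counts for more than the median; what carries over to a next step computed alike is the barrier at M06-2X/def2-TZVP plus the class's median, with an allowance of 2.9 kcal/mol, as an estimate of the barrier at ωB97M-V/def2-TZVP: of the steps counted, eight of ten or more bear that out. This step's own barriers, 88.1 kcal/mol at M06-2X/def2-TZVP and 86.6 kcal/mol at ωB97M-V/def2-TZVP, differ by 1.5 kcal/mol; adding the median gives 87.5 kcal/mol and leaves 0.9 kcal/mol: within the allowance; that allowance is the span's longer side from the median: a step can lie beyond the end nearer the median and within the allowance. This step belongs to the 297 steps counted.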